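The bonds to be made and broken carry their atom labels in the drawn step, `Clc1ccccc1[C:9]1([C:8](=[O:2])[N-:5][Br:6])CCC1>>Clc1ccccc1[C:9]1([N:5]=[C:8]=[O:2])CCC1.[Br-:6]`. C9-N5 forms, C9-C8 breaks and N5-Br6 breaks. In plain words, C9 trades C8 for N5 as its partner, and the bromine leaves as an ion. C8-N5 rises to a double bond, as the drawn product shows. The left side carries its negative charge on N5, the right side on the bromide. The four-membered carbon ring and the chlorinated benzene ring stand the same on both sides of the arrow.

As drawn, from left to right, this step is a Hofmann rearrangement of an N-haloamide anion to an isocyanate and a halide ion.

What I want from a calculation is a height for the saddle point that carries these changes. How high is it? Counted from where? And how far does the number move when the method changes on the same structures?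

What follows is electronic energy at ωB97M-V/def2-TZVP on geometries from B3LYP-D3(BJ)/ma-def2-SVP (with p functions on hydrogen) in a conductor-like polarizable continuum model of water, with each barrier counted from the reactant at its lowest located minimum, wherever nothing else is named; the geometries were optimised in that medium too. Read that way, the anion faces a 20.7 kcal/mol barrier in electronic energy above the reactant at its lowest located minimum at ωB97M-V/def2-TZVP//B3LYP-D3(BJ)/ma-def2-SVP (with p functions on hydrogen) in a conductor-like polarizable continuum model of water.

The left side is one molecule, so there is no pair of partners to pull apart. The path does have a minimum of its own at the reactant end, and that is a second place to count from. The step has a 20.4 kcal/mol barrier in electronic energy above the minimum at the reactant end of the path at ωB97M-V/def2-TZVP//B3LYP-D3(BJ)/ma-def2-SVP (with p functions on hydrogen) in a conductor-like polarizable continuum model of water.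

What happens when the method changes? Level after level on the same structures (the saddle point and the minima on both sides, from B3LYP-D3(BJ)/ma-def2-SVP (with p functions on hydrogen)), the barrier in electronic energy above the reactant at its lowest located minimum in a conductor-like polarizable continuum model of water reads 15.4 kcal/mol at B3LYP-D3(BJ)/ma-def2-SVP (with p functions on hydrogen), 19.9 kcal/mol at M06-2X/def2-TZVP, 17.8 kcal/mol at PBE0-D3(BJ)/def2-TZVP and 20.7 kcal/mol at ωB97M-V/def2-TZVP.

Then there is the question of where the step leads. The step ends with a reaction energy that comes to -40.8 kcal/mol in electronic energy between the minima at the two ends of the path at ωB97M-V/def2-TZVP//B3LYP-D3(BJ)/ma-def2-SVP (with p functions on hydrogen) in a conductor-like polarizable continuum model of water. It also has a reaction energy that comes to -43.5 kcal/mol in electronic energy between the minima at the two ends of the path at B3LYP-D3(BJ)/ma-def2-SVP (with p functions on hydrogen) in a conductor-like polarizable continuum model of water.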